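In the bicyclic reactant `COC(OC)[C:4]1=[C:2](C#N)[C@@H:6]2[CH:7]=[CH:3][C@H:1]1O2`, a cyano group sits on C2 and a dimethoxymethyl group on C4, the two carbons of the substituted double bond, and their ring neighbours C6 and C1 are bridgehead carbons that each bear one hydrogen and the bridging oxygen. The reaction as drawn is `COC(OC)[C:4]1=[C:2](C#N)[C@H:6]2O[C@@H:1]1[CH:3]=[CH:7]2>>COC(OC)[C:4]#[C:2]C#N.o1[cH:6][cH:7][cH:3][cH:1]1`. The step drawn here, read from left to right, is a retro-Diels-Alder loss of an alkyne from a 7-oxanorbornadiene to a furan. The six-membered carbocycle of the reactant runs through C1, C3, C7, C6, C2 and C4, and the oxygen atom spans it by linking C1 and C6. Its second double bond is C7-C3, which carries one hydrogen on each carbon. Two bonds break in this step, C6-C2 and C1-C4, and these are the two ring bonds that tie the substituted carbons to the bridgeheads. C4-C2 rises to a triple bond in the alkyne `COC(C#CC#N)OC`, which has one substituent at each end. C7-C3 drops to a single bond, and C6-C7 and C3-C1 each rise to a double bond. The furan `[cH:3]1[cH:7][cH:6]o[cH:1]1` is a newly aromatic five-membered ring of C1, C3, C7, C6 and the oxygen, in which C1 and C6 are each bonded to the oxygen and to one hydrogen. In this class one molecule passes through the saddle point; its barriers here are measured from the reactant at its lowest located minimum, at B3LYP-D3(BJ)/def2-SVP, on that level's own geometries and harmonic frequencies, the gas ideal at 1 atm, 298.15 K. To the electronic barrier are added the changes in zero-point energy and thermal enthalpy and the entropy term, which is minus the temperature times the change in entropy. A correction of -3.3 kcal/mol leads from this step's barrier of 31.6 kcal/mol in electronic energy to 28.3 kcal/mol in free energy. By itself the entropy term is -1.6 kcal/mol: on one molecule's way to the saddle point, translation and nearly all rotation stay as they were. Counted over 222 of the class's steps, the correction has a median of -3.8 kcal/mol; the middle four fifths reach from -4.3 kcal/mol to -3.0 kcal/mol; the step told here lies inside that range. With only the electronic barrier of a further step in hand: take off 3.8 kcal/mol, keep 0.8 kcal/mol as margin; at least four of five counted steps lay inside. Here: 27.8 kcal/mol with the median correction, 28.3 kcal/mol by the calculation: 0.5 kcal/mol apart, inside the margin. With the geometries unchanged, a better level, ωB97M-V/def2-TZVP, gives this step an electronic barrier of 40.1 kcal/mol.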